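Which bonds have to be made and broken in `C[C@:6]1(c2c(F)c(F)c(F)c(F)c2F)[CH2:9][C:7](=O)[O:3]1>>C[C:6](c1c(F)c(F)c(F)c(F)c1F)=[CH2:9].O=[C:7]=[O:3]`? As drawn, from left to right, this step is a loss of carbon dioxide from a beta-lactone ([2+2] cycloreversion to an alkene). C9-C7 and C6-O3 are the two bonds that break, and you can find both in the ring of the reactant.

So read that ring with me. How many atoms does it have? Four: C6, C9, C7 and O3, with O3 closing back onto C6. C7 is a carbonyl carbon, carrying a doubly bonded oxygen outside the ring, and its single bond to O3 makes the ring a cyclic ester. C9 is a methylene carbon with two hydrogens, and it stands between C6 and C7.

What sits at C6? Four different groups: O3, C9, a methyl group and a pentafluorophenyl ring, with fluorine on all five free positions of that ring. C6 is therefore a stereocentre, and it carries every substituent of the molecule. C7 and C9 carry none.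

Does any atom need a new neighbour? No. C9-C6 and O3-C7 are already there in the reactant as single bonds, so what has to be made here is a second bond between atoms that are joined already.

And what do you get? C9-C6 rises to a double bond, which gives an alkene: C6 now bears the methyl group and the pentafluorophenyl ring and is a stereocentre no longer, and C9 is a methylene end. O3-C7 rises to a double bond as well, and C7, now doubly bonded to both of its oxygens, is carbon dioxide.

Both barriers count from the reactant at its lowest located minimum, at B3LYP-D3(BJ)/def2-SVP in the gas phase, with geometries and harmonic frequencies of that level; in this class one molecule passes through the saddle point. Zero-point energy is what a molecule's vibrations keep at absolute zero; a barrier takes in its change from starting point to saddle point. This reaction's barrier: 33.6 kcal/mol in electronic energy, 31.3 kcal/mol with zero-point energy; the correction is -2.3 kcal/mol. Four in five of 170 counted reactions of the class show a correction from -2.8 kcal/mol to -2.0 kcal/mol, median -2.4 kcal/mol. What to try on a further reaction of the class: take off 2.4 kcal/mol, allow a margin of 0.4 kcal/mol; at least four cases in five stayed inside that. Here: 31.2 kcal/mol with the median correction, 31.3 kcal/mol by the calculation: 0.1 kcal/mol apart, inside the margin.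

How often such an estimate holds was counted on some computed cases of the class; for further cases it may hold less often.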